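`Br[C:8]#[N+:2][O-:3].C/[CH:5]=[CH:4]/C`

What does replacing the methyl group on C4 by a dimethoxyboryl group do to the barrier and the transition state of this cycloaddition?

In `C/[CH:5]=[CH:4]/C` the alkene carbons C4 and C5 each carry a methyl group. In `COB(OC)/[CH:4]=[CH:5]/C` C5 keeps its methyl group and C4 carries the dimethoxyboryl group, with boron bonded directly to C4. Both alkenes meet the same dipole, `Br[C:8]#[N+:2][O-:3]`, with bromine on C8. The methyl member runs as `Br[C:8]#[N+:2][O-:3].C/[CH:5]=[CH:4]/C>>C[C@@H:5]1[C:8](Br)=[N:2][O:3][C@H:4]1C`. The new bonds are C8-C5 and O3-C4, C5-C4 drops to a single bond, C8-N2 drops to a double bond, and a five-membered ring closes. The varied group therefore stands directly on a reacting atom, C4, the carbon that receives O3, and next to the other alkene carbon, C5.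

The forecaster reasoned that a methyl group on C4 would help only moderately with this bromine-substituted dipole. It argued that the empty orbital on boron would lower the empty orbital of the alkene. It expected that the same orbital would stabilise the charge developing at C4 as the C8-C5 bond formed. The two methoxy groups were thought to blunt the acceptor strength of boron. The forecaster concluded that the dimethoxyboryl member would have the lower barrier and that a figure could be put on the gap.

The setting, unless another is named: electronic energy, ωB97M-V/def2-TZVP//B3LYP-D3(BJ)/def2-SVP, the gas phase, with a barrier measured from the separated molecules. On the order of the two barriers, the blind forecast that the dimethoxyboryl member would have the lower barrier holds: the barrier in electronic energy above the separated molecules at ωB97M-V/def2-TZVP//B3LYP-D3(BJ)/def2-SVP in the gas phase for the dimethoxyboryl member, 7.4 kcal/mol, is lower than that for the methyl member, 10.9 kcal/mol. The blind forecast of 2.5 kcal/mol for the gap by which the dimethoxyboryl member would lie below the other, both barriers taken in electronic energy above the separated molecules at ωB97M-V/def2-TZVP//B3LYP-D3(BJ)/def2-SVP in the gas phase, came out 1.0 kcal/mol too small, which counts as a hit. From one member to the other, the barrier in electronic energy above the separated molecules at ωB97M-V/def2-TZVP//B3LYP-D3(BJ)/def2-SVP in the gas phase of the dimethoxyboryl member lies 3.5 kcal/mol below that of the methyl member.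

Now the transition states. The group stands on C4, the atom that receives O3. The bonds to ask about are O3-C4 and its partner C8-C5. By bond order is meant the Wiberg bond order in the IAO basis, at B3LYP-D3(BJ)/def2-SVP. As for the position on the path, the transition state is early in both members. For the progress of the forming bonds, the two members are about the same in the mean share of their change in bond order that the two forming bonds have made, the share of its change in bond order that C8-C5 has made and the share of its change in bond order that O3-C4 has made, all at the transition state. On how evenly the two bonds change, the synchronicity at the transition state of the dimethoxyboryl member, 0.79, is smaller than that at the transition state of the methyl member, 0.86.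

The step ends at `C[C@@H]1ON=C(Br)[C@H]1C` and `COB(OC)[C@H]1ON=C(Br)[C@@H]1C`. At that end of the path, the reaction energy in electronic energy between the separate, relaxed molecules of the two sides at ωB97M-V/def2-TZVP//B3LYP-D3(BJ)/def2-SVP in the gas phase for the dimethoxyboryl member, -55.0 kcal/mol, is higher than that for the methyl member, -59.5 kcal/mol.

Last comes the pair of barriers at the other level: the barrier in electronic energy above the separated molecules at B3LYP-D3(BJ)/def2-SVP in the gas phase for the methyl member, 5.9 kcal/mol, is higher than that for the dimethoxyboryl member, 2.0 kcal/mol.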